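The forecaster reasoned from the drawing `c1ccc(N2CCN(CC2)CC(=O)Nc2c3ccc[n:5]c3[nH]n2)cc1.[Br:7][CH2:3]C=C>>N1(CC(=O)Nc2c3c([nH]n2)[n+:5](ccc3)[CH2:3]C=C)CCN(c2ccccc2)CC1.[Br-:7]` that this should be a backside displacement at the allylic carbon C3. In kind, the step is a displacement of halide from an alkyl halide by the ring nitrogen of a pyridine-type ring. C3 is the methylene carbon of the allyl bromide and bears Br7. N5 is an atom of the six-membered ring of the substrate, and a five-membered pyrazole ring is fused to that ring. In the product, N5 bears the allyl group and a positive formal charge, and Br7 stands alone as bromide. N5-C3 forms and C3-Br7 breaks.

Two neutral molecules would give a cation and an anion here. The forecaster reasoned that only the attraction between the developing ions should ease that separation of charge. It expected a late transition state with much of the charge transfer in place. The forecaster expected the vinyl group beside C3 to ease the displacement by overlap with the changing bonds. The forecaster judged bromide a good leaving group. The pyrazole ring and the acylamino group should make N5 reasonably nucleophilic. The forecaster reasoned that the large substrate should spread the positive charge. The amide carbonyl should temper donation a little. The forecaster assumed only small free-energy changes between the weakly held partners and the transition state. From these points the forecaster inferred one figure for the barrier. The forecaster reasoned that the late character should stretch C3-Br7 well beyond its normal length. It expected N5-C3 to be well developed but somewhat longer than the final bond.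

Both energies and geometries rest on OrbMol v2, a neural network potential. In what follows, the measure is gas-phase free energy (low modes after Grimme, at 298 K and 1 atm), from the complex of the two partners, except where stated. How high is the step? It carries a barrier that comes to 35.5 kcal/mol. The blind guess of 24.0 kcal/mol for the barrier came out 11.5 kcal/mol too low. The barrier comes from a single starting conformer.

For the bonds at C3, GFN2-xTB supplied the Wiberg bond orders and the charges. The reactant has a C3-Br7 separation of 1.96 Å in the path's first minimum. The transition state shows a bond order of 0.43 for C3-Br7 at the saddle and C3-Br7 at 2.59 Å at the transition state. The forecast of 2.50 Å for C3-Br7 proved 0.09 Å too short. On the nitrogen side, the product has N5-C3 measuring 1.49 Å at the product end. The transition state shows a bond order of 0.38 for N5-C3 at the saddle and N5-C3 at 1.92 Å in the transition state. The forecast of 2.05 Å for N5-C3 ended up 0.13 Å too long. The potential mimics ωB97M-V with def2-TZVPD.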